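`CC[C:1]([CH:4]=[CH2:7])=[CH2:8].C=CC(=O)[CH:6]=[CH2:9]`

Six atoms make up the ring at the saddle point of this step, C1, C4, C7, C9, C6 and C8, and this is the step as drawn: `CC[C:1]([CH:4]=[CH2:7])=[CH2:8].C=CC(=O)[CH:6]=[CH2:9]>>C=CC(=O)[C@H:6]1[CH2:8][C:1](CC)=[CH:4][CH2:7][CH2:9]1`.

The step drawn here, read from left to right, is a Diels-Alder reaction.

Reading the left side: in `CC[C:1]([CH:4]=[CH2:7])=[CH2:8]` the double bonds C1-C8 and C4-C7 are joined through C1-C4, and C1 carries the ethyl group. In `C=CC(=O)[CH:6]=[CH2:9]` the double bond C9-C6 has C6 attached to the carbonyl carbon, and that carbon also carries a second vinyl group. On the right, that vinyl group and the carbonyl are still there, now on the ring carbon C6 of `C=CC(=O)[C@@H]1CCC=C(CC)C1`.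

Two bonds form, C7-C9 and C8-C6, and they close a six-membered ring. In the drawing, C4-C1 rises to a double bond, while C7-C4, C1-C8 and C9-C6 each drop to a single bond.

The saddle point and the minima on both sides were optimised at B3LYP-D3(BJ)/def2-SVP. Every other level in these notes is a single point on those geometries. How high is the barrier at the geometry's own level? What does going to each other level do to it? And what does the reaction energy come to at each of them?

Convention for these notes: energies are given in electronic energy at B3LYP-D3(BJ)/def2-SVP in the gas phase and a barrier is counted from the separated molecules, unless something else is named.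

Shifts come before values, one level at a time. To begin, in electronic energy in the gas phase, the change from B3LYP-D3(BJ)/def2-SVP to PBE0-D3(BJ)/def2-SVP//B3LYP-D3(BJ)/def2-SVP lowers the barrier, counted from the separated molecules, by 1.8 kcal/mol. Keeping that functional and changing the basis set, in electronic energy in the gas phase, the change from B3LYP-D3(BJ)/def2-SVP to PBE0-D3(BJ)/def2-TZVP//B3LYP-D3(BJ)/def2-SVP moves the barrier, counted from the separated molecules, by 0.9 kcal/mol: the two values count as about the same. Turning to another functional, in electronic energy in the gas phase, the change from B3LYP-D3(BJ)/def2-SVP to ωB97X-D/def2-SVP//B3LYP-D3(BJ)/def2-SVP raises the barrier, counted from the separated molecules, by 4.5 kcal/mol. Then, in electronic energy in the gas phase, the change from B3LYP-D3(BJ)/def2-SVP to ωB97M-V/def2-TZVP//B3LYP-D3(BJ)/def2-SVP raises the barrier, counted from the separated molecules, by 7.3 kcal/mol. Last on my sheet of levels, in electronic energy in the gas phase, the change from B3LYP-D3(BJ)/def2-SVP to M06-2X/6-31G(d)//B3LYP-D3(BJ)/def2-SVP raises the barrier, counted from the separated molecules, by 2.9 kcal/mol.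

Now the barriers themselves, in the same order of levels. The geometry's own level opens with a 6.3 kcal/mol barrier at B3LYP-D3(BJ)/def2-SVP in the gas phase, in electronic energy, above the separated molecules. The calculation then gives a 4.5 kcal/mol barrier at PBE0-D3(BJ)/def2-SVP//B3LYP-D3(BJ)/def2-SVP in the gas phase, in electronic energy, above the separated molecules. Next in line stands a 7.2 kcal/mol barrier at PBE0-D3(BJ)/def2-TZVP//B3LYP-D3(BJ)/def2-SVP in the gas phase, in electronic energy, above the separated molecules. After it I note a 10.8 kcal/mol barrier at ωB97X-D/def2-SVP//B3LYP-D3(BJ)/def2-SVP in the gas phase, in electronic energy, above the separated molecules. Then comes a 13.6 kcal/mol barrier at ωB97M-V/def2-TZVP//B3LYP-D3(BJ)/def2-SVP in the gas phase, in electronic energy, above the separated molecules. The row closes with a 9.2 kcal/mol barrier at M06-2X/6-31G(d)//B3LYP-D3(BJ)/def2-SVP in the gas phase, in electronic energy, above the separated molecules.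

Now the reaction energies, level by level in that order. The geometry's own level has a reaction energy of -46.7 kcal/mol at B3LYP-D3(BJ)/def2-SVP in the gas phase, in electronic energy, between the separate, relaxed molecules of the two sides. Beside it I write a reaction energy of -57.1 kcal/mol at PBE0-D3(BJ)/def2-SVP//B3LYP-D3(BJ)/def2-SVP in the gas phase, in electronic energy, between the separate, relaxed molecules of the two sides. Then there is a reaction energy of -50.5 kcal/mol at PBE0-D3(BJ)/def2-TZVP//B3LYP-D3(BJ)/def2-SVP in the gas phase, in electronic energy, between the separate, relaxed molecules of the two sides. The next entry is a reaction energy of -54.4 kcal/mol at ωB97X-D/def2-SVP//B3LYP-D3(BJ)/def2-SVP in the gas phase, in electronic energy, between the separate, relaxed molecules of the two sides. After that comes a reaction energy of -47.1 kcal/mol at ωB97M-V/def2-TZVP//B3LYP-D3(BJ)/def2-SVP in the gas phase, in electronic energy, between the separate, relaxed molecules of the two sides. The last entry is a reaction energy of -51.8 kcal/mol at M06-2X/6-31G(d)//B3LYP-D3(BJ)/def2-SVP in the gas phase, in electronic energy, between the separate, relaxed molecules of the two sides.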